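Two bonds have to be made in `COC[C:7](=[C:5]=[O:3])[C:1](C)=[O:2].CO[C:10]#[CH:6]>>COC[c:7]1[c:5](=[O:3])[cH:6][c:10](OC)[o:2][c:1]1C`. O2-C10 forms between the oxygen of the acetyl group and the alkyne carbon that bears the methoxy group, and C5-C6 forms between the ketene carbon that bears O3 and the alkyne carbon that bears hydrogen. The step drawn here, read from left to right, is a [4+2] cycloaddition of an alpha-oxoketene with an alkyne to a 4H-pyran-4-one.

What does the alpha-oxoketene bring to the reacting atoms? Its structure is `COC[C:7](=[C:5]=[O:3])[C:1](C)=[O:2]`. C7 is double-bonded to C5, and C5 is double-bonded to O3. C7 carries two groups: a methoxymethyl group, joined through its methylene carbon, and the acetyl group, joined through C1. C1 bears a methyl group and is double-bonded to O2. The atoms O2, C1, C7 and C5 make up a chain of four, with O2 at one end and C5 at the other.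

What does the alkyne bring? Its structure is `[CH:6]#[C:10]OC`. C10 and C6 are joined by a triple bond. C10 bears the methoxy group through that group's oxygen, and C6 is the terminal carbon, with its hydrogen.

How do the two partners join? O2 bonds to C10 and C5 bonds to C6, and the chain of four is closed by the two alkyne carbons. The product is `COC[c:7]1[c:1](C)[o:2][c:10](OC)[cH:6][c:5]1=[O:3]`, with a six-membered ring that runs O2, C1, C7, C5, C6, C10.

What becomes of the bonds already present? None of them breaks as drawn, and every atom keeps the neighbours it had. O2-C1 drops to a single bond. C1-C7 rises to a double bond. C7-C5 drops to a single bond. C10-C6 drops to a double bond. C5-O3 is drawn double on both sides of the arrow.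

Where do the groups stand in the ring? O2 is the ring oxygen, flanked by C1 with its methyl group and by C10 with its methoxy group. C7 carries the methoxymethyl group and stands between C1 and C5. C5 carries O3 as its carbonyl oxygen and stands between C7 and C6, and C6 keeps its hydrogen.

How far a bond has come means the share that it has made of its change in Wiberg bond order between the path's two ends; energies are electronic, at B3LYP-D3(BJ)/def2-SVP, in the gas phase, counted from the complex of the two partners. This step's barrier is 12.4 kcal/mol and its reaction energy -67.8 kcal/mol. The saddle point has O2-C10 at 2.62 Å (bond order 0.03) and C5-C6 at 2.11 Å (bond order 0.30).

15%: so far, on the mean, the two forming bonds have come at the saddle point; over 102 steps of the class, computed alike, the median is 24%, and the middle eight tenths run from 15% to 27%: this step lies at the lower edge of that span, within a point of its end. Halved at the median of their reaction energies, -58.8 kcal/mol, these steps show a median of 21% at the saddle points of the more downhill half and of 26% in the other half: in this class the bonds have come less far at the saddle points of the more downhill steps; this step is of the more downhill half. Three classes computed alike, in the order of their median reaction energies, each with that median and with the median of how far the bonds have come at its saddle points: this step's class, 102 steps: -58.8 kcal/mol, 24%; a hetero-Diels-Alder reaction of a heterodiene with an alkene, 153 steps: -28.7 kcal/mol, 36%; an electrocyclic ring opening of a cyclobutenone to a vinylketene, 697 steps: -1.1 kcal/mol, 59%. Of every 100 steps of this step's class 0 have the bond in O2-C10's place further along at the saddle point, 81 the one in C5-C6's place, and in 19 the two are level or no call can be made; in this step C5-C6 is the further along. In this step's class the bonds have come within 9 points of the class's median in eight of ten or more of the steps: so much to allow for on a next step of the class; less far the more downhill that next step is.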